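On seeing the structures, the forecaster thought of a carbonyl carbon being squeezed out from between its two neighbours. The reactant `[H]/N=[C:4](/NN)[C:3](=[O:8])[NH:5]C` has C3 bonded to the amidine carbon C4 on one side and to the methylamino nitrogen N5 on the other, with O8 doubly bonded to C3. The products are `[O+:8]#[C-:3]` and `[H]/N=[C:4](/NN)[NH:5]C`. To get from one to the other, N5-C4 forms, while C3-C4 breaks and N5-C3 breaks. The three atoms C3, C4 and N5 make up a three-membered ring at the transition state, and O8 stands outside that ring.

The forecaster reasoned that a shift of nitrogen across a carbonyl carbon with loss of carbon monoxide should be costly. It reasoned that N5 would have to give up its amide delocalisation with the carbonyl group, and that the gain in carbon-oxygen bonding would arrive only as the two bonds to C3 fade. The tight angles of a three-centre arrangement were expected to add to the price. Against this, the forecaster argued that C4 should be able to accept the lone pair of N5, since C4 was thought to behave like the carbon of an amidine under attack by a nucleophile. The forecaster expected further help from delocalisation over three nitrogens in the product. It reasoned that the skeleton would need nothing beyond the swing of N5. The barrier was therefore expected to lie above ordinary organic activation energies but below a purely homolytic fragmentation. For the geometry, the forecaster pictured N5 as a bridge roughly midway between the two carbons. The bond from N5 to C3 should then be stretched but still present, and the contact from N5 to C4 was expected to be longer than a normal single bond. From that balance the forecaster concluded that the transition state would be central.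

The optimised saddle point comes with a single imaginary frequency of 561i cm-1. The geometry of the triangle can be taken bond by bond, beginning with the bond that forms. In the calculation the saddle point has N5-C4 measuring 1.64 Å at the transition state, against N5-C4 measuring 1.39 Å at the product end of the path. On this distance, the blind forecast of 1.75 Å for N5-C4 at the transition state is 0.11 Å longer than the calculated value and counts as a hit. The amide bond comes next: the calculation starts from N5-C3 measuring 1.36 Å at the reactant end of the path and arrives at N5-C3 measuring 1.74 Å at the transition state. The forecast of 1.95 Å for N5-C3 is 0.21 Å longer than the calculated value. The third side of the ring is the carbon-carbon bond, with C3-C4 measuring 1.53 Å at the reactant end of the path and C3-C4 measuring 1.57 Å at the transition state.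

How far each bond has come is a question of bond order; the bond orders are of Wiberg's kind, in the IAO basis and the charges are IAO charges, at B3LYP-D3(BJ)/def2-SVP. By this count N5-C4 stands at 58% of its change in bond order at the transition state, and N5-C3 stands at 53% of its change in bond order. For the carbon-carbon bond, C3-C4 stands at 16% of its change in bond order. As to sequence, along the path N5-C4 changes before C3-C4, and along the path C3-C4 lags behind N5-C3. Over the whole triangle, the three forming and breaking bonds have made 42% of their change in bond order on average at the transition state. Regarding the place of the saddle point on the path, the blind forecast that the transition state would be central holds: this is a central transition state.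

There remains the energy. As a convention, energies are given in electronic energy at ωB97M-V/def2-TZVP//B3LYP-D3(BJ)/def2-SVP in the gas phase, unless something else is named, and a barrier is counted from the minimum at the reactant end of the path. Between its two ends the step has a reaction energy of 6.7 kcal/mol in electronic energy between the minima at the two ends of the path at ωB97M-V/def2-TZVP//B3LYP-D3(BJ)/def2-SVP in the gas phase. The climb to the saddle point comes out as a barrier of 84.2 kcal/mol in electronic energy above the minimum at the reactant end of the path at ωB97M-V/def2-TZVP//B3LYP-D3(BJ)/def2-SVP in the gas phase. Set beside this number, the blind forecast of 55.0 kcal/mol for the barrier in electronic energy above the minimum at the reactant end of the path at ωB97M-V/def2-TZVP//B3LYP-D3(BJ)/def2-SVP in the gas phase lies 29.2 kcal/mol under the calculated value.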